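Step for today, a copper boryl alkene complex going over to a copper alkyl: `[Cu:5]<-1([B:3]2OCCO2)(<-[CH2:1]=[CH:4]1CN([C@H]1c2ccccc2C(CC1)=O)C1CCCC1)<-[P:2](C(C)(C)C)(C(C)(C)C)C(C)(C)C>>[Cu:5]([C@@H:4](CN([C@@H]1CCC(c2c1cccc2)=O)C1CCCC1)[CH2:1][B:3]1OCCO1)<-[P:2](C(C)(C)C)(C(C)(C)C)C(C)(C)C`

By the drawing, C1-B3 forms, and Cu5-B3 and Cu5-C1 break. The step is the shift of a boryl group from copper to the end carbon of a bound alkene. The ligands on Cu5 at the start include tri-tert-butylphosphine and a boryl group, and the alkene sits side-on through C1 and C4. C4 carries an arm ending in a tertiary amine with cyclopentyl and tetralone groups. Behind both energies and geometries stands the neural network potential OrbMol v2; OrbMol v2 aims to copy ωB97M-V/def2-TZVPD, and a small network taught at that level on like steps corrected energies and geometries alike. The direction of addition was fixed by the drawing and not chosen by the calculation, and the direction that puts Cu5 on C1 is not covered here, and no other reactive group of the molecule was tested. All three points were computed with paired spins, as a singlet.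

The forecaster had the drawing, the kind of step, the method and a note on the starting form, and no number. The forecaster reasoned that the boryl group on copper, a strong electron donor with an empty p orbital on B3, was well suited to the shift, with C1, the unhindered end carbon, pushing electron density into that orbital as the new bond formed. It expected a compact ring-shaped saddle point through Cu5, B3, C1 and C4, and judged that the cost lay mainly in rotating the side-on alkene, slipping it toward C4 and weakening Cu5-B3. It favoured boron on the end carbon and copper on the inner one, reasoning that this kept the amine-bearing arm away from boron and that the electron-withdrawing amine mildly stabilised the new carbon-copper bond. It judged that the very bulky phosphine destabilised the crowded triangular start a little and eased the way to a low-coordinate, almost linear alkyl, while the small ethylene-glycol boryl added little strain, and it settled on a modest barrier. It reasoned that trading a pi bond and a weak copper-boron bond for strong carbon-boron and carbon-copper sigma bonds made the step clearly downhill. It also expected Cu5-B3 to stretch only modestly at an early-to-middle saddle point, with boron still bridged between copper and C1.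

Now the calculation. Gas-phase electronic energy is meant, measured from the starting form. It gives an activation barrier of 9.4 kcal/mol. A single initial conformer underlies the barrier. The guess for the barrier, 11.0 kcal/mol, turned out 1.6 kcal/mol too high. The end lies 22.8 kcal/mol below the start, and the guess of -25.0 kcal/mol for the end minus the start lay 2.2 kcal/mol too low. On to the lengths, copper side first. Cu5-B3 is 2.04 Å both at the start and at the transition state, and the guess of 2.13 Å for Cu5-B3 at the transition state ended up 0.09 Å too long. Cu5-C1 measures 1.98 Å at the saddle point, against 2.03 Å at the start and 2.96 Å at the end. At the start Cu5-C4 is 2.11 Å, at the saddle point 2.01 Å, at the end 1.95 Å. Cu5-P2 runs from 2.29 Å at the start to 2.19 Å in the transition structure and to 2.23 Å at the end. Then the old alkene carbons. C4-C1 passes from 1.38 Å at the start to 1.47 Å in the transition state and to 1.55 Å at the end. Last, the new bond. C1-B3 is 1.56 Å at the end, and the saddle-point length of C1-B3 is left out, as the method fixes it less well.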